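Student: How close can somebody come to the transition state of this substitution who sees only the drawn structures?

Let us begin with what the forecaster could see. It had the two reactants and the two products as drawn, `[OH-:3].C#C[CH2:2][Br:9]>>C#C[CH2:2][OH:3].[Br-:9]`, and it was told which bonds change. O3-C2 forms. C2-Br9 breaks. It also knew the level of theory, the medium and what was asked. It saw no energy, no length and no bond order from the calculation. For the names used below, partner A is `[OH-:3]`, which bears O3, and partner B is `C#C[CH2:2][Br:9]`, which bears C2 and Br9.

From the drawing alone anyone can read that C2 carries two hydrogens, the bromine and the alkynyl carbon, and that O3 bears the formal negative charge at the start while Br9 bears it at the end.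

Now the forecast. The forecaster pictured a bimolecular substitution in which O3 would approach C2 from the side opposite Br9. The forecaster reasoned that the leaving group should depart readily, since a large atom could carry the negative charge. It thought that the neighbouring triple bond would help at the saddle point. The forecaster judged the attacking ion to be a strong and small nucleophile, and it reasoned that the complex of the two partners would be weakly bound in this medium. The climb from that complex was therefore expected to be small. For the geometry, the forecaster assumed that the breaking bond would be stretched by a set share of its ordinary length. The new bond was expected to be still extended, since the forecaster thought a strong nucleophile and a good leaving group should reach the saddle point soon. The forecaster argued likewise that the transition state should lie on the early side.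

Then the calculation, beginning with the geometry. In the optimised starting complex there is a C2-Br9 distance of 2.00 Å at the reactant end of the path. At the saddle point the same bond shows a C2-Br9 distance of 2.29 Å at the transition state. On this length, the forecast of 2.45 Å for C2-Br9 is 0.16 Å longer than the calculated value. The other changing bond has an O3-C2 distance of 2.37 Å, and it ends with an O3-C2 distance of 1.42 Å at the product end of the path. The blind forecast of 2.05 Å for O3-C2 at the transition state is 0.32 Å shorter than the calculated value. The three reacting atoms make an angle O3-C2-Br9 of 166° at the transition state.

How far have the two bonds come at that point? A word on terms is needed here: by bond order is meant the Wiberg bond order in the IAO basis, by charge the IAO charge, at B3LYP-D3(BJ)/ma-def2-SVP (with p functions on hydrogen). The saddle point has a bond order of 0.22 for O3-C2 at the transition state and a bond order of 0.61 for C2-Br9. Counted as progress, on average the two forming and breaking bonds stand at 28% of their change in bond order. Concerning the position of the saddle point, the blind forecast that the transition state would be early holds: the saddle point is early. The charge moves as well: partner A has given up 0.23 e of charge at the transition state. On the leaving atom the calculation finds -0.11 e on Br9 at the reactant end of the path and -0.44 e on Br9 at the transition state.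

What remains is the height of the climb. The convention is this: energies are given in enthalpy at ωB97M-V/def2-TZVP//B3LYP-D3(BJ)/ma-def2-SVP (with p functions on hydrogen) in a conductor-like polarizable continuum model of acetonitrile, unless something else is named, and a barrier is counted from the complex of the two partners; the geometries were optimised in that medium too. Along the whole path the computed result is a reaction energy in enthalpy between the minima at the two ends of the path at ωB97M-V/def2-TZVP//B3LYP-D3(BJ)/ma-def2-SVP (with p functions on hydrogen) in a conductor-like polarizable continuum model of acetonitrile that comes to -51.9 kcal/mol. One other functional on the same geometries yields a 2.4 kcal/mol barrier in enthalpy above the complex of the two partners at PBE0-D3(BJ)/def2-TZVP//B3LYP-D3(BJ)/ma-def2-SVP (with p functions on hydrogen) in a conductor-like polarizable continuum model of acetonitrile. Next comes a 5.4 kcal/mol barrier in enthalpy above the complex of the two partners at ωB97M-V/def2-TZVP//B3LYP-D3(BJ)/ma-def2-SVP (with p functions on hydrogen) in a conductor-like polarizable continuum model of acetonitrile. As to that number, the blind forecast of 10.0 kcal/mol for the barrier in enthalpy above the complex of the two partners at ωB97M-V/def2-TZVP//B3LYP-D3(BJ)/ma-def2-SVP (with p functions on hydrogen) in a conductor-like polarizable continuum model of acetonitrile lies 4.6 kcal/mol over the calculated value.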